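`C=C[C:8]#[N+:6][O-:7].O=C1C=CC(=O)N1C[CH:3]=[CH2:9]`

Two bonds have to be made in this step, C8-C9 and O7-C3, and none is broken outright. The partners are `C=C[C:8]#[N+:6][O-:7]`, in which C8 is triply bonded to a positively charged N6 that bears the negatively charged O7, and `O=C1C=CC(=O)N1C[CH:3]=[CH2:9]`, whose allyl group on the imide nitrogen ends in the C3-C9 double bond. In the product `C=C[C:8]1=[N:6][O:7][C@@H:3](CN2C(=O)C=CC2=O)[CH2:9]1` the bond C8-N6 drops to a double bond and C9-C3 drops to a single bond. O7 is joined to the substituted carbon C3, and C8 to the methylene end C9, so that the drawn product holds a new ring beside the imide ring; the vinyl group on C8 and the double bond inside the imide ring are drawn unchanged on both sides.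

At the saddle point the reacting atoms form a ring of five atoms. That saddle point and the minima on both sides were optimised at B3LYP-D3(BJ)/def2-SVP in the gas phase, and every other level discussed below enters as a single point on those structures. What remains open is a matter of numbers. How high is the barrier at the geometry's own level? What do the other levels give for the same saddle point, and by how much does each of them differ from the starting value?

A convention comes before any value: energies are given in electronic energy at B3LYP-D3(BJ)/def2-SVP in the gas phase, unless something else is named, and a barrier is counted from the separated molecules. For this cycloaddition, the barrier in electronic energy above the separated molecules in the gas phase, always with the saddle point and the minima on both sides as optimised at B3LYP-D3(BJ)/def2-SVP, comes to 5.1 kcal/mol at B3LYP-D3(BJ)/def2-SVP, 8.6 kcal/mol at B3LYP-D3(BJ)/def2-TZVP, 5.9 kcal/mol at PBE0-D3(BJ)/def2-SVP, 10.5 kcal/mol at ωB97M-V/def2-TZVP and 11.1 kcal/mol at ωB97X-D/6-311+G(d,p).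

The reaction energies belong to a separate question, namely what the ring closure returns. The geometry's own level yields a reaction energy in electronic energy between the separate, relaxed molecules of the two sides at B3LYP-D3(BJ)/def2-SVP in the gas phase that comes to -48.5 kcal/mol. With the other basis set on the same structures one obtains a reaction energy in electronic energy between the separate, relaxed molecules of the two sides at B3LYP-D3(BJ)/def2-TZVP//B3LYP-D3(BJ)/def2-SVP in the gas phase that comes to -43.3 kcal/mol. The next level in the series has a reaction energy in electronic energy between the separate, relaxed molecules of the two sides at PBE0-D3(BJ)/def2-SVP//B3LYP-D3(BJ)/def2-SVP in the gas phase that comes to -54.7 kcal/mol. The two remaining levels furnish a reaction energy in electronic energy between the separate, relaxed molecules of the two sides at ωB97M-V/def2-TZVP//B3LYP-D3(BJ)/def2-SVP in the gas phase that comes to -54.2 kcal/mol and a reaction energy in electronic energy between the separate, relaxed molecules of the two sides at ωB97X-D/6-311+G(d,p)//B3LYP-D3(BJ)/def2-SVP in the gas phase that comes to -51.5 kcal/mol.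

The shifts of the barrier against the geometry's own level can now be set out in the same order. Going from B3LYP-D3(BJ)/def2-SVP to B3LYP-D3(BJ)/def2-TZVP//B3LYP-D3(BJ)/def2-SVP, in electronic energy in the gas phase, raises the barrier, counted from the separated molecules, by 3.4 kcal/mol. Going from B3LYP-D3(BJ)/def2-SVP to PBE0-D3(BJ)/def2-SVP//B3LYP-D3(BJ)/def2-SVP, in electronic energy in the gas phase, moves the barrier, counted from the separated molecules, by 0.7 kcal/mol, which counts as about the same. Going from B3LYP-D3(BJ)/def2-SVP to ωB97M-V/def2-TZVP//B3LYP-D3(BJ)/def2-SVP, in electronic energy in the gas phase, raises the barrier, counted from the separated molecules, by 5.4 kcal/mol. Finally, going from B3LYP-D3(BJ)/def2-SVP to ωB97X-D/6-311+G(d,p)//B3LYP-D3(BJ)/def2-SVP, in electronic energy in the gas phase, raises the barrier, counted from the separated molecules, by 6.0 kcal/mol.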